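Before any energy is quoted, what do the drawings themselves say? In `CC[C:4](C)=[N+:3]=[N-:5]` the carbon C4 carries an ethyl and a methyl group and is joined to N3, which bears the formal positive charge; the terminal N5 bears the negative one. In `CS[C:7]#[CH:9]` the triple bond runs between C7, which holds the methylthio group, and C9, which holds only a hydrogen. The product `CC[C@:4]1(C)[N:3]=[N:5][C:7](SC)=[CH:9]1` is a ring of five atoms as drawn. To reach it, C4-C9 forms and N5-C7 forms, so the substituted carbon of one partner meets the hydrogen-bearing carbon of the other, and the terminal nitrogen meets the carbon next to sulfur. C4-N3 drops to a single bond, and C7-C9 drops to a double bond. At the saddle point the reacting atoms form a ring of five atoms.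

How high is that saddle point, and how firmly does the answer depend on the level that is asked? A convention has to be fixed before anything is quoted: energies are given in electronic energy at B3LYP-D3(BJ)/def2-SVP in the gas phase, unless something else is named, and a barrier is counted from the separated molecules. At the geometry's own level the climb comes out as a 5.8 kcal/mol barrier in electronic energy above the separated molecules at B3LYP-D3(BJ)/def2-SVP in the gas phase. What lies on the far side? The product side stands at a -57.9 kcal/mol reaction energy in electronic energy between the separate, relaxed molecules of the two sides at B3LYP-D3(BJ)/def2-SVP in the gas phase.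

A sceptic now asks what single points on these same optimised structures give. Take the level with the same basis set next: it yields a 12.5 kcal/mol barrier in electronic energy above the separated molecules at B3LYP/def2-SVP//B3LYP-D3(BJ)/def2-SVP in the gas phase. As for the difference, set against B3LYP-D3(BJ)/def2-SVP, B3LYP/def2-SVP//B3LYP-D3(BJ)/def2-SVP raises the barrier, counted from the separated molecules, by 6.7 kcal/mol, both in electronic energy in the gas phase. Its reaction energy is a -50.2 kcal/mol reaction energy in electronic energy between the separate, relaxed molecules of the two sides at B3LYP/def2-SVP//B3LYP-D3(BJ)/def2-SVP in the gas phase.

What of the other basis set under that name? The answer is an 11.2 kcal/mol barrier in electronic energy above the separated molecules at B3LYP/6-31G(d)//B3LYP-D3(BJ)/def2-SVP in the gas phase, and set against B3LYP-D3(BJ)/def2-SVP, B3LYP/6-31G(d)//B3LYP-D3(BJ)/def2-SVP raises the barrier, counted from the separated molecules, by 5.4 kcal/mol, both in electronic energy in the gas phase. For the two sides this level has a -53.9 kcal/mol reaction energy in electronic energy between the separate, relaxed molecules of the two sides at B3LYP/6-31G(d)//B3LYP-D3(BJ)/def2-SVP in the gas phase.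

One level remains to be questioned. The single point there returns a 10.4 kcal/mol barrier in electronic energy above the separated molecules at M06-2X/def2-TZVP//B3LYP-D3(BJ)/def2-SVP in the gas phase, beside a -55.3 kcal/mol reaction energy in electronic energy between the separate, relaxed molecules of the two sides at M06-2X/def2-TZVP//B3LYP-D3(BJ)/def2-SVP in the gas phase. Set against B3LYP-D3(BJ)/def2-SVP, M06-2X/def2-TZVP//B3LYP-D3(BJ)/def2-SVP raises the barrier, counted from the separated molecules, by 4.6 kcal/mol, both in electronic energy in the gas phase.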